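`O=c1o[cH:2][cH:5][cH:4][c:1]1C(F)(F)F.CO[C:7]#[C:3]C>>CO[C:7]1=[C:3](C)[C@@H:2]2OC(=O)[C@@:1]1(C(F)(F)F)[CH:4]=[CH:5]2`

`C[c:1]1c(=O)o[cH:2][cH:5][cH:4]1.CO[C:7]#[C:3]C>>CO[C:7]1=[C:3](C)[C@@H:2]2OC(=O)[C@@:1]1(C)[CH:4]=[CH:5]2`

As drawn, from left to right, either reaction is a Diels-Alder reaction of a 2-pyrone with an alkyne.

What stays the same in both the trifluoromethyl member and the methyl member is the alkyne, which carries a methoxy group on C7 and a methyl group on C3, and the skeleton of the pyrone. The pyrone is a six-membered ring of five carbons and one oxygen, and the carbonyl carbon of that ring is bonded to the ring oxygen. The ring runs from the carbonyl carbon through the ring oxygen to C2, then C5, C4 and C1, and C1 is bonded to the carbonyl carbon. Two new bonds form in each reaction, C1-C7 and C2-C3, and the alkyne comes to span C1 and C2. No bond breaks as drawn. Within the ring, C1-C4 and C5-C2 drop to single bonds and C4-C5 rises to a double bond, while C7-C3 drops from a triple to a double bond. The one group that differs stands on C1: a trifluoromethyl group in the trifluoromethyl member, a methyl group in the methyl member. It is bonded directly to a reacting atom, the one that gains the new bond C1-C7. Each product is a bicyclic lactone in which three two-atom bridges link two bridgehead carbons. C1 and C2 are these bridgeheads, and the bridges are C7-C3, C4-C5 and the lactone unit of carbonyl carbon and ring oxygen.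

Two barriers that lie 1.0 kcal/mol or less apart count as too close to call; the two barriers have the same kind of zero: the separated molecules; one set of geometries, from the gas phase, serves both media; the numbers compared are electronic energies at B3LYP-D3(BJ)/def2-SVP. The trifluoromethyl member's barrier stands at 15.3 kcal/mol and the methyl member's at 18.0 kcal/mol in the gas phase, a gap of 2.7 kcal/mol with the trifluoromethyl member as the lower. The trifluoromethyl member comes to a barrier of 16.2 kcal/mol in a conductor-like polarizable continuum model of acetonitrile, the methyl member to one of 19.5 kcal/mol: the trifluoromethyl member has the lower barrier, by 3.3 kcal/mol. The trifluoromethyl member's barrier moves by +0.9 kcal/mol from the gas phase to the conductor-like model of acetonitrile, the methyl member's by +1.5 kcal/mol; the methyl member's barrier less the trifluoromethyl member's makes a gap of +2.7 kcal/mol before the change and of +3.3 kcal/mol after, a move of 0.6 kcal/mol. Among 533 counted pairs that 315 reactions of the class form, a barrier's move has a median size of 1.2 kcal/mol, a gap's move one of 0.5 kcal/mol, and eight of ten gaps move by no more than 0.9 kcal/mol; the order that is called in the gas phase, in 344 pairs, stands in the conductor-like model of acetonitrile in 308, is turned round in none and is too close to call in 36; the count takes in this pair too. When a further pair of the class is taken up, the gap in the gas phase stands for the gap in the conductor-like model of acetonitrile, give or take 0.9 kcal/mol in eight cases of ten; against a gap's 0.5 kcal/mol, a barrier's own median move is 1.2 kcal/mol: twice as much or more; these numbers are on the change of medium alone, not on how true the continuum model is. The gap of this pair moves by 0.6 kcal/mol, which lies within the 0.9 kcal/mol that covers eight cases of ten; the order of the two holds, with the trifluoromethyl member the lower in the gas phase as in the conductor-like model of acetonitrile.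

How often such an estimate holds was counted on some computed cases of the class; for further cases it may hold less often.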